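Let us write the step on the board and start with its bonds: `C/[N:7]=[C:8](\C1OCCO1)[N-:6][N+:5]#[C:2]c1ccccc1>>C[n:7]1[c:8](C2OCCO2)[n:6][n:5][c:2]1-c1ccccc1`. C2-N7 is the bond that has to be made, and no bond is drawn as breaking. Along the path the computed order of C2-N5 and of C8-N7 goes down, and N6-C8 gains double-bond character. Look at what carries these atoms. N7 bears the methyl group, C8 the dioxolane ring and C2 the phenyl ring, while N6 has the formal negative charge and N5 the formal positive one. The chain runs C2, N5, N6, C8, N7, and the new bond joins its two ends. The product as drawn holds a five-membered ring with three nitrogens in it.

As drawn, from left to right, this step is a ring closure of an N-imidoyl nitrile imine to a 4H-1,2,4-triazole.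

Now we have some questions for the board. How high is the barrier? From where do we count it? How far does it move with the method and with the surrounding medium? Where does the step land?

What follows is electronic energy at ωB97M-V/def2-TZVP on geometries from B3LYP-D3(BJ)/def2-SVP in the gas phase, with each barrier counted from the reactant at its lowest located minimum, wherever nothing else is named. On that footing, the step faces a 3.5 kcal/mol barrier at ωB97M-V/def2-TZVP//B3LYP-D3(BJ)/def2-SVP in the gas phase, in electronic energy, above the reactant at its lowest located minimum.

Next, the starting point of the count. We have one molecule here, and the minimum at the reactant end of the path is a starting point of its own. Counted from there, the calculation finds a 3.4 kcal/mol barrier at ωB97M-V/def2-TZVP//B3LYP-D3(BJ)/def2-SVP in the gas phase, in electronic energy, above the minimum at the reactant end of the path.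

Now we keep the geometries and change the method. The barrier in electronic energy above the reactant at its lowest located minimum in the gas phase, always with the saddle point and the minima on both sides as optimised at B3LYP-D3(BJ)/def2-SVP, comes to 4.1 kcal/mol at B3LYP-D3(BJ)/def2-SVP, 4.3 kcal/mol at PBE0-D3(BJ)/def2-SVP, 4.2 kcal/mol at PBE0-D3(BJ)/def2-TZVP, 4.0 kcal/mol at ωB97X-D/6-311+G(d,p) and 3.5 kcal/mol at ωB97M-V/def2-TZVP. We take the alternatives one at a time, beginning with the first on that list: set against B3LYP-D3(BJ)/def2-SVP, PBE0-D3(BJ)/def2-SVP//B3LYP-D3(BJ)/def2-SVP moves the barrier, counted from the reactant at its lowest located minimum, by 0.2 kcal/mol: the two values count as about the same; both barriers are in electronic energy in the gas phase. Its functional returns with the other basis set, and set against B3LYP-D3(BJ)/def2-SVP, PBE0-D3(BJ)/def2-TZVP//B3LYP-D3(BJ)/def2-SVP moves the barrier, counted from the reactant at its lowest located minimum, by 0.1 kcal/mol: the two values count as about the same; both barriers are in electronic energy in the gas phase. For the next method on the list, set against B3LYP-D3(BJ)/def2-SVP, ωB97X-D/6-311+G(d,p)//B3LYP-D3(BJ)/def2-SVP moves the barrier, counted from the reactant at its lowest located minimum, by 0.1 kcal/mol: the two values count as about the same; both barriers are in electronic energy in the gas phase.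

Last, we surround the molecule with a continuum, using two models for each of two solvents. We start with the conductor-like model: the barrier, counted from the reactant at its lowest located minimum, moves by 0.7 kcal/mol on the way from the gas phase into a conductor-like polarizable continuum model of acetonitrile, at B3LYP-D3(BJ)/def2-SVP, in electronic energy: the two values count as about the same. With the other model of that solvent, the barrier, counted from the reactant at its lowest located minimum, moves by 0.9 kcal/mol on the way from the gas phase into the SMD (solvation model based on density) continuum model of acetonitrile, at B3LYP-D3(BJ)/def2-SVP, in electronic energy: the two values count as about the same. Turning to the second solvent, the barrier, counted from the reactant at its lowest located minimum, moves by 0.4 kcal/mol on the way from the gas phase into a conductor-like polarizable continuum model of toluene, at B3LYP-D3(BJ)/def2-SVP, in electronic energy: the two values count as about the same. Its other model completes the set: the barrier, counted from the reactant at its lowest located minimum, moves by 0.7 kcal/mol on the way from the gas phase into the SMD (solvation model based on density) continuum model of toluene, at B3LYP-D3(BJ)/def2-SVP, in electronic energy: the two values count as about the same.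

That leaves the question of where the step lands. The step ends with a reaction energy of -64.2 kcal/mol at ωB97M-V/def2-TZVP//B3LYP-D3(BJ)/def2-SVP in the gas phase, in electronic energy, between the minima at the two ends of the path. The geometry's own method gives a reaction energy of -56.1 kcal/mol at B3LYP-D3(BJ)/def2-SVP in the gas phase, in electronic energy, between the minima at the two ends of the path.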